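Notes on this step: `CC(=O)[C:7]#[N+:2][O-:9].C[C:6]#[C:8]C#N>>CC(=O)[c:7]1[n:2][o:9][c:8](C#N)[c:6]1C`. Groups come before anything else. In `CC(=O)[C:7]#[N+:2][O-:9]`, C7 carries an acetyl group and is triple-bonded to N2, and N2 is bonded to O9. N2 has a formal plus charge and O9 a formal minus charge. In `C[C:6]#[C:8]C#N`, the triple bond runs between C6 and C8, with a methyl group on C6 and a cyano group on C8. So the two ends of that triple bond carry different groups, and the acetyl group is attached directly to a carbon that has to make a new bond.

Now the other side. In `CC(=O)[c:7]1[n:2][o:9][c:8](C#N)[c:6]1C`, the new bonds are C7-C6 and O9-C8, so two bonds form. The drawn product has a five-membered ring, running C7, N2, O9, C8, C6 and back to C7. The acetyl group stays on C7, the methyl group on C6 and the cyano group on C8. The carbon with the methyl group ends up bonded to the carbon with the acetyl group, and the carbon with the cyano group ends up bonded to oxygen.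

At the saddle point, the reacting atoms form a ring of five atoms. The saddle point and the minima on both sides were optimised at B3LYP-D3(BJ)/def2-SVP, and every other level here is a single point on those geometries. How high is the barrier at the geometry's own level? What is the reaction energy there? How far does each number differ once the geometries stay put and only the level is changed?

For these notes, energies are given in electronic energy at B3LYP-D3(BJ)/def2-SVP in the gas phase, unless something else is named, and a barrier is counted from the separated molecules. The step has a barrier of 10.4 kcal/mol in electronic energy above the separated molecules at B3LYP-D3(BJ)/def2-SVP in the gas phase. The whole step comes out with a reaction energy of -75.5 kcal/mol in electronic energy between the separate, relaxed molecules of the two sides at B3LYP-D3(BJ)/def2-SVP in the gas phase.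

Keep the basis set and change the functional, and the calculation gives a barrier of 16.7 kcal/mol in electronic energy above the separated molecules at B3LYP/def2-SVP//B3LYP-D3(BJ)/def2-SVP in the gas phase. Alongside that barrier comes a reaction energy of -68.8 kcal/mol in electronic energy between the separate, relaxed molecules of the two sides at B3LYP/def2-SVP//B3LYP-D3(BJ)/def2-SVP in the gas phase. In electronic energy in the gas phase, the change from B3LYP-D3(BJ)/def2-SVP to B3LYP/def2-SVP//B3LYP-D3(BJ)/def2-SVP raises the barrier, counted from the separated molecules, by 6.4 kcal/mol.

Now go back to the geometry's own functional and change the basis set, which gives a barrier of 13.0 kcal/mol in electronic energy above the separated molecules at B3LYP-D3(BJ)/def2-TZVP//B3LYP-D3(BJ)/def2-SVP in the gas phase. With it comes a reaction energy of -70.0 kcal/mol in electronic energy between the separate, relaxed molecules of the two sides at B3LYP-D3(BJ)/def2-TZVP//B3LYP-D3(BJ)/def2-SVP in the gas phase. In electronic energy in the gas phase, the change from B3LYP-D3(BJ)/def2-SVP to B3LYP-D3(BJ)/def2-TZVP//B3LYP-D3(BJ)/def2-SVP raises the barrier, counted from the separated molecules, by 2.6 kcal/mol.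

The remaining level differs in both functional and basis set, and there the step has a barrier of 16.4 kcal/mol in electronic energy above the separated molecules at ωB97X-D/6-311+G(d,p)//B3LYP-D3(BJ)/def2-SVP in the gas phase. Beside it stands a reaction energy of -77.9 kcal/mol in electronic energy between the separate, relaxed molecules of the two sides at ωB97X-D/6-311+G(d,p)//B3LYP-D3(BJ)/def2-SVP in the gas phase. In electronic energy in the gas phase, the change from B3LYP-D3(BJ)/def2-SVP to ωB97X-D/6-311+G(d,p)//B3LYP-D3(BJ)/def2-SVP raises the barrier, counted from the separated molecules, by 6.0 kcal/mol.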